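`C/[C:8]([C:7](N)=[O:1])=[CH:2]\N.[H][H]`

Let us draw the ring of atoms in which the bonds change: O1, C7, C8, C2, Ha and Hb, six atoms that close on one another at the saddle point. On the left of the board stands the amide `C/[C:8]([C:7](N)=[O:1])=[CH:2]\N`, and beside it the hydrogen molecule `[H][H]`. O1 is the carbonyl oxygen on C7. C7 is joined to C8, which bears the methyl group, and C8 is joined to C2, the carbon that holds an amino group and one hydrogen.

Now we follow the two hydrogen atoms. The bond Hb-Ha breaks. The bond C2-Ha forms at one end of the chain of four heavy atoms, and the bond O1-Hb forms at the other end. Inside the chain, C7-O1 drops to a single bond, C7-C8 rises to a double bond, and C2-C8 drops to a single bond. What we then have on the right of the board is `C/[C:8](=[C:7](\N)[OH:1])[CH2:2]N`, with a hydroxyl group on C7 and a methylene group at C2.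

How high is the saddle point above the two molecules, and how does that height move when we keep the geometries and change the level? Before any energy goes on the board we fix our convention: the level is B3LYP-D3(BJ)/def2-SVP in the gas phase and the energies are given in electronic energy, unless something else is named; a barrier is counted from the separated molecules.

We take the shifts one level at a time, beginning with the dispersion term: at B3LYP-D3(BJ)/def2-SVP, in electronic energy, the D3(BJ) dispersion term lowers the barrier, counted from the separated molecules, by 2.7 kcal/mol. Then we leave this level for the next name on our list: going from B3LYP-D3(BJ)/def2-SVP to M06-2X/def2-TZVP//B3LYP-D3(BJ)/def2-SVP, in electronic energy in the gas phase, raises the barrier, counted from the separated molecules, by 5.5 kcal/mol. For the remaining level, going from B3LYP-D3(BJ)/def2-SVP to ωB97M-V/def2-TZVP//B3LYP-D3(BJ)/def2-SVP, in electronic energy in the gas phase, raises the barrier, counted from the separated molecules, by 4.6 kcal/mol.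

With the shifts on the board we write the barriers themselves underneath, in that same order of levels: on the geometries optimised at B3LYP-D3(BJ)/def2-SVP, the saddle point's and those of the minima on both sides, the barrier in electronic energy above the separated molecules in the gas phase comes to 35.5 kcal/mol at B3LYP-D3(BJ)/def2-SVP, 38.2 kcal/mol at B3LYP/def2-SVP, 41.0 kcal/mol at M06-2X/def2-TZVP and 40.1 kcal/mol at ωB97M-V/def2-TZVP.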